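Two bonds have to be made in `[CH:5]#[N+:3][S-:6].C[C:4]1=[CH:8]CCCC1=O>>C[C@@:4]12C(=O)CCC[C@@H:8]1[CH:5]=[N:3][S:6]2`: C5-C8 and S6-C4. One molecule on the left is a chain of three heavy atoms, running from C5, which carries one hydrogen, through N3 to S6, with a formal positive charge on N3 and a formal negative charge on S6. In the other molecule, C4 and C8 are joined by a double bond within a six-membered ring; C4 carries a methyl group and stands next to the ring carbonyl group. C8-C4 drops to a single bond. C5-N3, drawn triple on the left, is drawn double on the right. The product therefore holds a new five-membered ring of C4, C8, C5, N3 and S6, fused to the six-membered ring along C8-C4.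

The step drawn here, read from left to right, is a 1,3-dipolar cycloaddition of a nitrile sulfide to an alkene. The saddle point and the minima on both sides were optimised at B3LYP-D3(BJ)/def2-SVP, and each other level here is a single-point energy on those structures. How high is the saddle point of this step above the separated molecules? And how far does that number differ from one level to another?

What follows is electronic energy at B3LYP-D3(BJ)/def2-SVP in the gas phase wherever nothing else is named, with each barrier counted from the separated molecules. At the level of the optimisation, the calculation finds a barrier of 2.6 kcal/mol in electronic energy above the separated molecules at B3LYP-D3(BJ)/def2-SVP in the gas phase. A change of basis set alone yields a barrier of 3.1 kcal/mol in electronic energy above the separated molecules at B3LYP-D3(BJ)/6-31G(d)//B3LYP-D3(BJ)/def2-SVP in the gas phase. A change of both functional and basis set yields a barrier of 10.1 kcal/mol in electronic energy above the separated molecules at ωB97X-D/def2-TZVP//B3LYP-D3(BJ)/def2-SVP in the gas phase.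

The step from reactants to product has its own number at each of these levels. The optimisation level has a -40.8 kcal/mol reaction energy in electronic energy between the separate, relaxed molecules of the two sides at B3LYP-D3(BJ)/def2-SVP in the gas phase. The change of basis set yields a -41.6 kcal/mol reaction energy in electronic energy between the separate, relaxed molecules of the two sides at B3LYP-D3(BJ)/6-31G(d)//B3LYP-D3(BJ)/def2-SVP in the gas phase. The change of both functional and basis set yields a -44.1 kcal/mol reaction energy in electronic energy between the separate, relaxed molecules of the two sides at ωB97X-D/def2-TZVP//B3LYP-D3(BJ)/def2-SVP in the gas phase.

Now the barrier again, each level set against the level of the optimisation. For the change of basis set alone, going from B3LYP-D3(BJ)/def2-SVP to B3LYP-D3(BJ)/6-31G(d)//B3LYP-D3(BJ)/def2-SVP, in electronic energy in the gas phase, moves the barrier, counted from the separated molecules, by 0.5 kcal/mol, which counts as about the same. For the change of both functional and basis set, going from B3LYP-D3(BJ)/def2-SVP to ωB97X-D/def2-TZVP//B3LYP-D3(BJ)/def2-SVP, in electronic energy in the gas phase, raises the barrier, counted from the separated molecules, by 7.6 kcal/mol.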